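`C[C@H:8]1[CH:1]=[C:2](C=O)[CH2:4][C:3]1=[O:9]>>C/[CH:8]=[CH:1]/[C:2](C=O)=[CH2:4].[C-:3]#[O+:9]`

`COc1ccccc1[C:2]1=[CH:1][C@H:8](C)[C:3](=[O:9])[CH2:4]1>>COc1ccccc1[C:2](/[CH:1]=[CH:8]/C)=[CH2:4].[C-:3]#[O+:9]`

The pair shown is made of two reactions of a single class: from left to right as drawn, a cheletropic loss of carbon monoxide from a cyclic ketone to a diene each time.

The formyl member and the 2-methoxyphenyl member share one ring on the left-hand side: a five-membered cyclic ketone made of C1, C2, C4, C3 and C8. In it, C3 is the carbonyl carbon bearing O9, C8 bears a methyl group, C4 is a methylene carbon, and C1 and C2 are joined by a double bond. That single molecule is the whole left-hand side of each reaction. The right-hand side of each holds two molecules: an open-chain diene with the carbon sequence C8, C1, C2, C4, and carbon monoxide, made of C3 and O9. The bond changes are the same in both members. C8-C3 breaks and C4-C3 breaks. C8-C1 rises to a double bond, C2-C4 rises to a double bond, and C1-C2 drops to a single bond. C3-O9 is drawn double on the left-hand side and triple on the right-hand side. The one group that is changed stands on C2: a formyl group in the formyl member, and in the 2-methoxyphenyl member a 2-methoxyphenyl group, joined through a carbon of its six-membered ring. C2 is itself an atom whose bonds change, so on each side the group sits directly on such an atom, in the ring on the left-hand side and on an inner carbon of the diene on the right-hand side.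

For both members the reaction energy is taken between the separate, relaxed molecules of the two sides, right-hand side less left-hand side; the level B3LYP-D3(BJ)/def2-SVP and electronic energy are common to the four reaction energies; in the solvent model no structure is relaxed again: reactants and products stand as optimised in the gas phase; a difference of 1.0 kcal/mol or less is too close to call; above that, the lower reaction energy is the more negative or less positive one. In the gas phase, 28.5 kcal/mol is computed as the reaction energy of the formyl member, 30.8 kcal/mol as that of the 2-methoxyphenyl member; the difference comes to 2.3 kcal/mol, and the lower value belongs to the formyl member. The reaction energies in a conductor-like polarizable continuum model of toluene are 30.1 kcal/mol (the formyl member) and 31.7 kcal/mol (the 2-methoxyphenyl member); the difference comes to 1.6 kcal/mol, and the lower value belongs to the formyl member. Run the 2-methoxyphenyl member's reaction forwards and the formyl member's backwards, on paper: the energy of that exchange is the 2-methoxyphenyl member's reaction energy less the formyl member's. The shifts from the gas phase to the conductor-like model of toluene are +1.6 kcal/mol (the formyl member) and +0.9 kcal/mol (the 2-methoxyphenyl member): the difference goes from +2.3 kcal/mol to +1.6 kcal/mol, a change of 0.7 kcal/mol. The count for this class covers 320 pairs built from 264 reactions: 0.2 kcal/mol is the median size of a difference's change, 1.3 kcal/mol that of a reaction energy's shift; in eight pairs out of ten the change is 0.4 kcal/mol or less; a lower member can be named in the gas phase in 192 pairs: in the conductor-like model of toluene the same member is lower in 178, the other in none, and the call is too close in 14; this pair was itself counted. Looking ahead to the next pair of this class, the difference in the gas phase serves as the estimate in the conductor-like model of toluene, to within 0.4 kcal/mol eight times out of ten; the lower member stays the lower in 178 of 192 pairs that can be ranked; single reaction energies are shifted at least twice as much, 1.3 kcal/mol against 0.2 kcal/mol in the median; the 0.4 kcal/mol reflects how the differences scatter, not how accurate the continuum model is. This pair: a change of 0.7 kcal/mol in the difference, outside the 0.4 kcal/mol that covers eight pairs in ten; the formyl member stays the lower member, in the gas phase and in the conductor-like model of toluene.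

How often such an estimate holds was counted on some computed cases of the class; for further cases it may hold less often.

On the same geometries the more reliable ωB97M-V/def2-TZVP gives gas-phase reaction energies of +24.5 kcal/mol for the formyl member and +24.8 kcal/mol for the 2-methoxyphenyl member. By those values the two reaction energies are too close to rank. In toluene, by the same solvent shifts as above, they become +26.1 kcal/mol for the formyl member and +25.7 kcal/mol for the 2-methoxyphenyl member, so there the two reaction energies are too close to rank.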